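`CC[C:6](=[O:4])/[CH:5]=[C:9](/C)[O:8][C:2](=O)c1ccc(Cl)cc1>>CC/[C:6]([O:4][C:2](=O)c1ccc(Cl)cc1)=[CH:5]/[C:9](C)=[O:8]`

`CC[C:6](=[O:4])/[CH:5]=[C:9](/C)[O:8][C:2](=O)CC#N>>CC/[C:6]([O:4][C:2](=O)CC#N)=[CH:5]/[C:9](C)=[O:8]`

The two reactions drawn here belong to one class: read from left to right, each is a 1,5-shift of an acyl group between the two oxygens of an enol ester of a 1,3-dicarbonyl compound.

The 4-chlorophenyl member and the cyanomethyl member both start from an enol ester of one and the same diketone. Read the chain from its ethyl end: the ketone carbon C6 with its oxygen O4, then C5 with its one hydrogen, then the enol carbon C9, which carries a methyl group and the ester oxygen O8. O8 is tied to the acyl carbon C2, which has a carbonyl oxygen of its own. In both members O4-C2 forms and O8-C2 breaks, so the acyl group passes from one oxygen of the chain to the other. Along the chain, C6-C5 rises to a double bond, C9-O8 rises to a double bond, O4-C6 drops to a single bond and C5-C9 drops to a single bond. The one group that is changed sits on C2 itself, the atom that holds both the forming and the breaking bond. In the 4-chlorophenyl member, C2 carries a benzene ring with a chlorine para to C2. In the cyanomethyl member, C2 carries a methylene bearing a cyano group. Each product is an isomer of its reactant: O4 now holds the acyl group, C6 is the enol carbon and keeps the ethyl group, and C9 is a ketone carbon with O8 as its carbonyl oxygen.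

The barriers are given at B3LYP-D3(BJ)/def2-SVP, in the gas phase, all of them; either member's barrier starts from the reactant at its lowest located minimum; each structure is optimised at B3LYP-D3(BJ)/def2-SVP, and the harmonic frequencies are computed on it at the same level; at 1.0 kcal/mol or less a gap counts as too close to call; a free energy here means 298.15 K and an ideal gas at 1 atm for every molecule.

In electronic energy, the 4-chlorophenyl member has a barrier of 15.4 kcal/mol and the cyanomethyl member one of 10.7 kcal/mol, a gap of 4.7 kcal/mol with the cyanomethyl member as the lower.

In free energy the barrier is 15.2 kcal/mol for the 4-chlorophenyl member and 11.3 kcal/mol for the cyanomethyl member: the two lie 3.9 kcal/mol apart, and the cyanomethyl member has the lower barrier.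

Between electronic energy and free energy the two barriers move by -0.2 kcal/mol (the 4-chlorophenyl member) and +0.6 kcal/mol (the cyanomethyl member); the gap, the cyanomethyl member's barrier less the 4-chlorophenyl member's, goes from -4.7 kcal/mol to -3.9 kcal/mol: a move of 0.8 kcal/mol.

Among 311 counted pairs that 235 reactions of the class form, a single barrier moves by a median of 0.6 kcal/mol, the gap of a pair by a median of 0.4 kcal/mol, signs left aside; eight of ten gaps stay within 0.7 kcal/mol; counted over the 175 pairs whose gap is called in electronic energy: the same order in free energy in 148, the other order in none, too close to call in 27; this pair is one of those counted.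

When a further pair of the class is taken up, what the gap is in electronic energy serves as the estimate in free energy, and eight of ten stay within 0.7 kcal/mol of that; a barrier by itself moves by 0.6 kcal/mol in the median, more than a gap (0.4 kcal/mol) but less than twice as far; these numbers leave aside how near the harmonic treatment comes to the truth.

This pair's gap moves by 0.8 kcal/mol, beyond the allowance of 0.7 kcal/mol; the pair's order holds: the cyanomethyl member has the lower barrier in electronic energy and in free energy.

How often such an estimate holds was counted on some computed cases of the class; for further cases it may hold less often.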